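Faced with `C[S:4]C.N#Cc1cccc([C:1](=[O:9])[O:5][OH:8])c1>>C[S:4](C)=[O:8].N#Cc1cccc([C:1]([OH:9])=[O:5])c1`, the forecaster thought straight away of the lone pairs on sulfur. The step drawn here, read from left to right, is an oxidation of a sulfide or thiophene at sulfur by a peracid. Partner A is `C[S:4]C`, which bears S4, and partner B is `N#Cc1cccc([C:1](=[O:9])[O:5][OH:8])c1`, which bears C1, H8, O5, O8 and O9.

Read the drawing with me before we go on. S4-O8 and H8-O9 form, while O8-H8 and O8-O5 break. Partner B also carries a cyano group on its ring. Now follow the reasoning, and keep in mind that you have no calculation yet.

What should S4 do with its lone pairs? The forecaster reasoned that S4 should attack O8 along the line of the O8-O5 bond. And what about H8? The forecaster pictured it passing from O8 to O9 in the same step, so that the acid would leave directly. The heavy atoms should move ahead of the proton, and the proton shift should still be incipient at the transition state. The forecaster mistook O8 for the oxygen that turns basic, which is really the proton acceptor O9, and argued that O8 would become strongly basic only once it had taken up electron density from sulfur. The O8-H8 bond should therefore be barely stretched at the transition state. The forecaster expected H8 to be held near O9 within the peracid, and it assumed that the hydrogen would not yet have moved.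

How far along the path should the transition state lie? The forecaster reasoned that the step should be strongly exothermic, so the transition state should come early. S4-O8 should still be long there, and O8-O5 should be stretched only modestly.

And the height of the climb? The forecaster judged partner A an electron-rich nucleophile. The cyano group should improve the leaving group and lower the orbital under attack. The forecaster concluded that these groups would help to keep the barrier down.

Now we open the calculation. Throughout what comes, energies are given in free energy (low modes after Grimme, 1 atm) at ωB97M-V/def2-TZVP//B3LYP-D3(BJ)/def2-SVP in the gas phase, unless something else is named, and a barrier is counted from the complex of the two partners. Across the whole step you find a -55.7 kcal/mol reaction energy in free energy (low modes after Grimme, 1 atm) between the minima at the two ends of the path at ωB97M-V/def2-TZVP//B3LYP-D3(BJ)/def2-SVP in the gas phase. For the climb itself, the calculation gives a barrier in free energy (low modes after Grimme, 1 atm) above the complex of the two partners at ωB97M-V/def2-TZVP//B3LYP-D3(BJ)/def2-SVP in the gas phase that comes to 16.5 kcal/mol. The blind forecast of 13.5 kcal/mol for the barrier in free energy (low modes after Grimme, 1 atm) above the complex of the two partners at ωB97M-V/def2-TZVP//B3LYP-D3(BJ)/def2-SVP in the gas phase was 3.0 kcal/mol too low.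

What kind of point is the top of that climb? The optimised saddle point carries a single imaginary frequency of 292i cm-1. How does the path run? Along the path the bonds change in one stage. Which atoms carry the motion over the top? S4-O8 makes up 54% of the stretching of the four forming and breaking bonds in the imaginary mode, and O8-O5 makes up 44% of the stretching of the four forming and breaking bonds in the imaginary mode. The motion of the proton hardly appears here: O8-H8 makes up 0% of the stretching of the four forming and breaking bonds in the imaginary mode.

Next, look at what each partner pays in reaching the saddle point. The electronic distortion energy of partner B at B3LYP-D3(BJ)/def2-SVP in the gas phase, 22.8 kcal/mol, is larger than that of partner A, 0.5 kcal/mol. Set beside those two costs is an electronic interaction energy of -21.9 kcal/mol between the two distorted partners at the transition state at B3LYP-D3(BJ)/def2-SVP in the gas phase.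

Where does the charge go? Here you need one convention: the charges are IAO charges and the bond orders are of Wiberg's kind, in the IAO basis, at B3LYP-D3(BJ)/def2-SVP. Partner A has given up 0.42 e of charge at the transition state, and partner B has taken up 0.42 e of charge at the transition state. The frontier orbitals give the direction: the gap from the HOMO of partner A to the LUMO of partner B at B3LYP-D3(BJ)/def2-SVP, 3.3 eV, is smaller than the gap from the HOMO of partner B to the LUMO of partner A at B3LYP-D3(BJ)/def2-SVP, 9.2 eV.

Let us take the geometry bond by bond, beginning with the hydrogen on the peroxide oxygen. The computed structures have O8-H8 at 1.00 Å at the reactant end of the path and O8-H8 at 1.00 Å at the transition state. The forecast of 1.02 Å for O8-H8 was 0.02 Å too long, which counts as a hit.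

Where does that hydrogen stand relative to the carbonyl oxygen? The saddle point has H8-O9 at 1.73 Å. The forecast of 1.65 Å for H8-O9 was 0.08 Å too short, which counts as a hit.

The peroxide link goes from O8-O5 at 1.42 Å at the reactant end of the path to O8-O5 at 1.79 Å at the transition state. For the sulfur contact, the computed structures have S4-O8 at 2.19 Å and S4-O8 at 1.53 Å at the product end of the path.

How far has each of the four bonds come, then? S4-O8 stands at 34% of its change in bond order at the transition state, and O8-O5 stands at 45% of its change in bond order. For the two bonds to hydrogen, H8-O9 stands at 18% of its change in bond order, and O8-H8 stands at 1% of its change in bond order. On average the four forming and breaking bonds stand at 24% of their change in bond order. The blind forecast that the transition state would be early holds: the transition state is early.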